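Student: If somebody sees only the drawn structures of this cycloaddition, how high a barrier and what kind of transition state can be read off them, and how does that stand against the calculation?

Let us begin with what the forecaster could see. It had the two drawn molecules, the list of bonds that change, and the method that was going to be used. It had no energy, no distance and no bond order. In the drawings, partner A is `CC(=O)[CH:3]=[N+:1]=[N-:4]`, which bears N1, C3 and N4, and partner B is `[CH:8]#[C:5]B(OC)OC`, which bears C5 and C8. C3 carries the acetyl group, C5 carries the boron with its two methoxy groups, and C8 is the end of the alkyne that bears the hydrogen. C3-C5 forms and N4-C8 forms, so a ring closes. The product as drawn is a ring of five atoms, made up of C3, N1, N4, C8 and C5.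

Now the reasoning from those drawings. The forecaster reasoned that the acetyl group would pull electron density away from C3. It thought, mistakenly, that the empty orbital on boron would polarise the alkyne and leave C5 short of electrons, when it is the far carbon, C8, that is left short. From this mistake the forecaster concluded that the leading interaction should run from a filled orbital on C3 to an empty alkyne orbital with its large lobe on C5, though that lobe in fact lies on C8. The C3-C5 contact was therefore expected to be the tighter of the two at the saddle point. N4 was thought to be the weaker partner, and the N4-C8 contact was expected to stay clearly longer. As to the climb, the forecaster judged the two partners to be reasonably matched, and it guessed a moderate barrier. Both new bonds should still be long and the alkyne should be hardly bent, so an early saddle point was expected.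

Then comes the optimised saddle point, where the reacting atoms form a ring of five atoms. On the carbon-carbon side it has a C3-C5 distance of 2.26 Å at the transition state. The forecast of 2.22 Å for C3-C5 came out 0.04 Å too short, which counts as a hit. The nitrogen end of partner A stands at an N4-C8 distance of 2.11 Å. For this second contact, the forecast of 2.62 Å for N4-C8 came out 0.51 Å too long.

How far have the bonds changed at that point? A word on terms: by bond order is meant the Wiberg bond order in the IAO basis, by charge the IAO charge, at B3LYP-D3(BJ)/def2-SVP. Counted that way, C3-C5 has made 29% of its change in bond order at the transition state, and N4-C8 has made 33% of its change in bond order. The vibration that carries the system across has a single imaginary frequency of 472i cm-1. On the place of the saddle point along the path, the blind forecast that the transition state would be early holds: this is an early transition state.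

The energy remains, and it needs a convention: unless something else is named, an energy here is an electronic energy at ωB97M-V/def2-TZVP on geometries from B3LYP-D3(BJ)/def2-SVP in the gas phase, and a barrier is counted from the complex of the two partners. From start to end the computed path has a reaction energy of -39.0 kcal/mol in electronic energy between the minima at the two ends of the path at ωB97M-V/def2-TZVP//B3LYP-D3(BJ)/def2-SVP in the gas phase. The climb itself comes out as a barrier of 22.9 kcal/mol in electronic energy above the complex of the two partners at ωB97M-V/def2-TZVP//B3LYP-D3(BJ)/def2-SVP in the gas phase. Against this number, the blind forecast of 16.0 kcal/mol for the barrier in electronic energy above the complex of the two partners at ωB97M-V/def2-TZVP//B3LYP-D3(BJ)/def2-SVP in the gas phase came out 6.9 kcal/mol too low.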